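`C/[N+:3]([CH2-:4])=[CH:5]/c1ccc(F)cc1.FC(F)(F)[CH:1]=[CH2:6]>>C[N:3]1[CH2:4][C@H:1](C(F)(F)F)[CH2:6][C@H:5]1c1ccc(F)cc1`

`C/[N+:3]([CH2-:4])=[CH:5]/[C:9](C)=O.FC(F)(F)[CH:1]=[CH2:6]>>C[N:3]1[CH2:4][C@H:1](C(F)(F)F)[CH2:6][C@H:5]1[C:9](C)=O`

Taken from left to right as drawn, the one reaction is a 1,3-dipolar cycloaddition of an azomethine ylide to an alkene and so is the other.

One group separates the two reactions: C5 bears a 4-fluorophenyl group in the 4-fluorophenyl member and an acetyl group in the acetyl member. Two molecules stand on the left-hand side of each. One is the azomethine ylide, a chain of the three atoms C4, N3 and C5: C4 is a methylene end with a negative formal charge, N3 has a positive formal charge and a methyl group, and a double bond joins N3 to C5. The other is an alkene with a double bond between C6 and C1 and a trifluoromethyl group on C1. One neutral molecule stands on the right-hand side of each, with a saturated ring of five atoms: N3, C4, C1, C6 and C5. Two new bonds close this ring: C5-C6 forms, and C4-C1 forms. No connection between two atoms is gone. C6-C1 drops to a single bond, C5-N3 drops to a single bond, and the formal charges on C4 and N3 are absent on the right-hand side. On both sides of each reaction, the changed group sits directly on C5, an atom with a new bond. In the acetyl member, the atom joined to C5 is the carbonyl carbon C9, which carries the oxygen and a methyl group. In the 4-fluorophenyl member, a carbon of the benzene ring is joined to C5, and the fluorine stands at the ring position opposite that carbon.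

One definition serves both members: right-hand side less left-hand side, taken between the separate, relaxed molecules of the two sides; which member has the lower, that is the more negative, reaction energy is said only for differences above 1.0 kcal/mol; reactants and products keep the structures optimised at B3LYP-D3(BJ)/def2-SVP, at whichever level their energy is computed; only the level changes; the reaction energies stay electronic and in the gas phase. At B3LYP-D3(BJ)/def2-SVP the 4-fluorophenyl member shows a reaction energy of -69.8 kcal/mol, the acetyl member one of -54.0 kcal/mol: a difference of 15.8 kcal/mol, and the 4-fluorophenyl member lies lower. For the reaction energy at B3LYP-D3(BJ)/def2-TZVP the calculation returns -61.8 kcal/mol for the 4-fluorophenyl member and -45.4 kcal/mol for the acetyl member: a difference of 16.4 kcal/mol, and the 4-fluorophenyl member lies lower. Run the acetyl member's reaction forwards and the 4-fluorophenyl member's backwards, on paper: the energy of that exchange is the acetyl member's reaction energy less the 4-fluorophenyl member's. The 4-fluorophenyl member's reaction energy shifts by +8.0 kcal/mol between B3LYP-D3(BJ)/def2-SVP and B3LYP-D3(BJ)/def2-TZVP; the acetyl member's shifts by +8.6 kcal/mol; the difference reads +15.8 kcal/mol at B3LYP-D3(BJ)/def2-SVP and +16.4 kcal/mol at B3LYP-D3(BJ)/def2-TZVP and so changes by 0.6 kcal/mol. In this class, where 381 pairs of 354 reactions are counted, signs aside, the median is 6.7 kcal/mol for a reaction energy's shift and 0.5 kcal/mol for a difference's change, and 1.1 kcal/mol bounds the change in eight pairs out of ten; a lower member is named at B3LYP-D3(BJ)/def2-SVP in 298 pairs; at B3LYP-D3(BJ)/def2-TZVP that member stays lower in 260, gives way in none, and the call is too close in 38; this pair is part of that count. For a pair of the class that was not counted, take the difference at B3LYP-D3(BJ)/def2-TZVP to be its value at B3LYP-D3(BJ)/def2-SVP: within 1.1 kcal/mol of that value eight times out of ten; the ranking is kept in 260 of 298 ranked pairs; single reaction energies are shifted at least twice as much, 6.7 kcal/mol against 0.5 kcal/mol in the median; the counts compare one setting with the other and give no verdict on either level. This pair: a change of 0.6 kcal/mol in the difference, within the 1.1 kcal/mol that covers eight pairs in ten; the 4-fluorophenyl member stays the lower member, at B3LYP-D3(BJ)/def2-SVP and at B3LYP-D3(BJ)/def2-TZVP.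

How often such an estimate holds was counted on some computed cases of the class; for further cases it may hold less often.

On the same geometries the more reliable ωB97M-V/def2-TZVP gives reaction energies of -77.0 kcal/mol for the 4-fluorophenyl member and -59.1 kcal/mol for the acetyl member.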